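`C=C[C:7]#[N+:3][O-:6].O=C/[CH:8]=[CH:5]/c1ccco1`

Five atoms make up the ring in which the bonds change: C7, N3 and O6 on one partner, C5 and C8 on the other. The reaction as drawn is `C=C[C:7]#[N+:3][O-:6].O=C/[CH:8]=[CH:5]/c1ccco1>>C=C[C:7]1=[N:3][O:6][C@@H:8](C=O)[C@@H:5]1c1ccco1`. The step drawn here, read from left to right, is a 1,3-dipolar cycloaddition of a nitrile oxide to an alkene.

Take the partners atom by atom. In `C=C[C:7]#[N+:3][O-:6]` a vinyl group is bonded to C7, C7 is triple-bonded to N3, and N3 carries O6; the formal charges are plus on N3 and minus on O6. In `O=C/[CH:8]=[CH:5]/c1ccco1` C5 and C8 share a double bond, C8 bears the formyl group and C5 bears the furan ring. In `C=C[C:7]1=[N:3][O:6][C@@H:8](C=O)[C@@H:5]1c1ccco1` C7 is bonded to C5 and O6 to C8, so the ring closes. Two bonds form, C7-C5 and O6-C8. C5-C8 drops to a single bond, and C7-N3, drawn triple on the left, is drawn double on the right. The formal charges are gone from the drawing. The vinyl group, the formyl group and the furan ring stay outside the ring.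

Going round that ring, N3 stands between C7 and O6, O6 is joined to C8, C8 to C5, and C5 to C7. What stays open is how the two new bonds come about and how high the path climbs. Unless something else is named, an energy here is an electronic energy at B3LYP-D3(BJ)/def2-SVP in the gas phase, and a barrier is counted from the complex of the two partners. Bond orders are Wiberg bond orders in the IAO basis.

On the climb, the pairs to look at are C7 with C5 and O6 with C8. 26% into the stretch of the path in which the bonds change, the electronic energy at B3LYP-D3(BJ)/def2-SVP in the gas phase stands at 14.3 kcal/mol above the complex of the two partners; C7-C5 is 2.21 Å long (bond order 0.24), O6-C8 is 2.37 Å long (0.15).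

Where does the transition state lie? The transition state comes at 36% of the stretch of the path in which the bonds change. Judged by how far the bond changes have come, the transition state is early.

How high is that point? The calculation finds a 15.4 kcal/mol barrier in electronic energy above the complex of the two partners at B3LYP-D3(BJ)/def2-SVP in the gas phase. Beside it stands a 17.3 kcal/mol barrier in electronic energy above the complex of the two partners at ωB97M-V/def2-TZVP//B3LYP-D3(BJ)/def2-SVP in the gas phase. In this structure the carbonyl group on C8 is s-cis, with its oxygen on the same side of its bond to C8 as the double bond C5-C8.

Do C7-C5 and O6-C8 change together or one after the other? Along the path C7-C5 changes before O6-C8. C7-C5 reaches half of its change at 43% of the stretch of the path in which the bonds change, and O6-C8 reaches half of its change at 59% of that stretch. Along the path the bonds change in one stage.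

The pairs C7 with C5 and O6 with C8 are the ones to read once again. 100% into the stretch of the path in which the bonds change, the electronic energy at B3LYP-D3(BJ)/def2-SVP in the gas phase stands at 19.0 kcal/mol below the complex of the two partners; C7-C5 is 1.55 Å long (bond order 0.94), O6-C8 is 1.55 Å long (0.86). The point at 100% of that stretch is not the path's end: its energy stands 5.3 kcal/mol above the minimum at the product end of the path. The step has a -24.3 kcal/mol reaction energy in electronic energy between the minima at the two ends of the path at B3LYP-D3(BJ)/def2-SVP in the gas phase. On the same geometries the more reliable ωB97M-V/def2-TZVP gives this step a reaction energy of -37.2 kcal/mol.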